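`[H]/[N:7]=[CH:1]\N.C=C[C:3](=[CH2:9])[NH2:6]`

Let us take this one slowly, and you can keep the drawing in front of you.

Start with the ring of atoms in which the bonds change. It has six members: C1, N7, H6, N6, C3 and C9. Two molecules supply them. One is `[H]/[N:7]=[CH:1]\N`, which brings C1 and N7, joined by a double bond as drawn. The other is `C=C[C:3](=[CH2:9])[NH2:6]`, which brings the methylene end C9, the carbon C3 next to it, the amino nitrogen N6 and one of its hydrogens, H6. The vinyl group on C3 and the amino group on C1 stay outside the ring. The product is `[H]/[N:6]=[C:3](/C=C)[CH2:9][CH:1](N)[NH2:7]`.

What has to happen? Read it off the two drawings. C1-C9 forms, and this links the two molecules. N7-H6 forms while N6-H6 breaks, so the hydrogen passes from one nitrogen to the other. C9-C3 drops to a single bond, C3-N6 rises to a double bond, and C1-N7 drops to a single bond. Go round the ring and you will see that every link in it is touched.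

That leaves you with questions which the drawings cannot settle. Does the hydrogen move in the same breath as the carbon atoms join, or is there a sequence? Where on the path does the top of the hill stand? And how high is it?

Two conventions, and then we walk: bond orders are Wiberg bond orders in the IAO basis, and energies are given in electronic energy at B3LYP-D3(BJ)/def2-SVP in the gas phase, unless something else is named, and a barrier is counted from the complex of the two partners.

Look at the reactant end and ask where H6 stands and how distant the two carbon atoms are. In the calculation, 2% into the stretch of the path in which the bonds change, the electronic energy at B3LYP-D3(BJ)/def2-SVP in the gas phase stands at 12.6 kcal/mol above the complex of the two partners; C1-C9 is 2.78 Å long (bond order 0.03), N7-H6 is 1.72 Å long (0.12), N6-H6 is 1.05 Å long (0.78).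

Now for the sequence. What does the hydrogen do relative to the carbon atoms? Here along the path N6-H6 and N7-H6 change together, and along the path C1-C9 lags behind N6-H6. You can pin this down bond by bond: N6-H6 reaches half of its change at 19% of the stretch of the path in which the bonds change, whereas C1-C9 reaches half of its change at 58% of that stretch.

Where is the top? According to the computed profile, the transition state comes at 29% of that stretch. How high is it? The saddle point carries a barrier of 31.0 kcal/mol in electronic energy above the complex of the two partners at B3LYP-D3(BJ)/def2-SVP in the gas phase. Energies recomputed on the same geometries yield a barrier of 35.7 kcal/mol in electronic energy above the complex of the two partners at ωB97M-V/def2-TZVP//B3LYP-D3(BJ)/def2-SVP in the gas phase.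

Beyond the top, keep your eye on C1 and C9, and check which nitrogen now holds H6. At the product end of the stretch, 99% into the stretch of the path in which the bonds change, the electronic energy at B3LYP-D3(BJ)/def2-SVP in the gas phase stands at 9.9 kcal/mol above the complex of the two partners; C1-C9 is 1.74 Å long (bond order 0.83), N7-H6 is 1.02 Å long (0.91), N6-H6 is 2.22 Å long (0.02).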